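`O([c:4]1[c:3]([cH:2]ccc1OC)-[c:8]1[n:9]nn[n:6]1[CH2:7]c1cccnc1)[CH3:5]`

We begin at the flanks of the moving bond, C8-C3, which joins a tetrazole ring to a dimethoxyphenyl ring, with a pyridylmethyl arm on the tetrazole: `O([c:4]1[c:3]([cH:2]ccc1OC)-[c:8]1[n:9]nn[n:6]1[CH2:7]c1cccnc1)[CH3:5]`. Next to the axis, N6 bears a methylene carbon, N9 is bare, C4 bears a methoxy group and C2 bears a hydrogen. The step is the passage of two linked aromatic rings through one plane. On the board we follow the tetrazole ring as it swings about C8-C3 and carries the pyridylmethyl arm with it. Both energies and geometries are those of a neural network potential named OrbMol v2.

The forecaster read each side of the bond as having a substituted flank and an emptier flank, and took the methoxy group on C4 to sit out of the ring plane, pushed there by its methoxy neighbour. In the flat form to be crossed, the forecaster saw the methylene on N6 pressing against H2 and the lone pair of N9 facing the oxygen on C4, and judged this the milder flat arrangement. That form still carried penalties, the forecaster reasoned: steric strain at the methylene, only partly eased by the wide exterior angles of the smaller ring, and lone-pair repulsion between N9 and the oxygen. Conjugation between the rings favoured flatness only modestly, and the forecaster judged it unable to overcome those penalties, so the minimum had to be clearly twisted. The pyridylmethyl arm, folded over the benzene ring in the twisted form, was thought to gain some dispersion contact that flattening would lose. Bending at the methylene and splaying of the exterior angles were credited with some relief, and the forecaster settled on a moderate barrier.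

The potential imitates ωB97M-V with def2-TZVPD. Now we put the calculated numbers on the board beside that forecast. Energies are gas-phase electronic energy, counted from the first minimum. We write down a barrier of 8.2 kcal/mol. One initial conformer lies behind the barrier. For the barrier the guess stood at 6.0 kcal/mol, 2.2 kcal/mol too low. The end lies 3.5 kcal/mol above the start, and we add a barrier of 4.7 kcal/mol for the way back.

Next we follow the geometry along the path. The twist about C8-C3 goes from about 75° through 4° at the saddle to about 90°. The guess for the twist at the start, 54°, lay about 21° too narrow. We pause at the top of the path and look at each flank. At the saddle point N6 faces C2 and N9 faces C4. At the transition state, where N6 meets C2, H7···H2 is down to 2.03 Å, and at the saddle point, where N9 meets C4, N9···H5 is down to 2.65 Å. The dihedral angle N6-C8-C3-C4 measures 175° in the transition structure. Then we check the frame around the moving bond. The angle C8-C3-C4 goes from 118° through 120° at the saddle to 119°, and C8-C3 is 1.48 Å at the saddle, against 1.47 Å before the turn and 1.48 Å after the turn. A second flat form, N6 beside C4, was left out.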